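`CC[C:3]1=[C:4](C(=O)OC)[C@:1]2(C)[N:5]=[N:9][C@H:10]1[N:11]=[N:8]2`

A: C1 carries a methyl group and stands next to C4, which carries the ester group. C10 carries a hydrogen and stands next to C3, which carries the ethyl group.

B: And what links C1 to C10?

A: Three bridges: N5 and N9, N8 and N11, and C4 and C3. The step as drawn is `CC[C:3]1=[C:4](C(=O)OC)[C@:1]2(C)[N:5]=[N:9][C@H:10]1[N:11]=[N:8]2>>CC[c:3]1[cH:10][n:9][n:5][c:1](C)[c:4]1C(=O)OC.[N:11]#[N:8]`.

B: Which bonds break?

A: C1-N8 and N11-C10 break, and N8 and N11 leave as dinitrogen. The ring that stays holds C1, C4, C3, C10, N9 and N5. The step drawn here, read from left to right, is a retro-Diels-Alder loss of dinitrogen from the bicyclic adduct of an azine and an alkyne.

B: What would one expect from those structures alone?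

A: The forecaster expected a very large driving force. It reasoned that the transition state should therefore resemble the reactant and come early. The forecaster expected a single barrier below that of an ordinary thermal process.

B: And between the two bonds that break?

A: The forecaster judged them unequal. It argued that stretching C1-N8 should put the developing deficiency on the more substituted carbon. The forecaster mistakenly thought that conjugation with the ester group should stabilise that change, but the ester is an acceptor and, standing on C4, cannot delocalise a deficiency at C1. It argued that breaking N11-C10 first would put that character on the less substituted carbon. From that mistaken premise about the ester, the forecaster reasoned that the methyl group and the ester group should push in the same direction. It concluded that C1-N8 would change before N11-C10. The forecaster expected one continuous stage with no intermediate.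

B: What should we watch once the numbers come in?

A: C1-N8 and N11-C10. For the numbers, unless the sentence names something else, read every energy as electronic energy at B3LYP-D3(BJ)/def2-SVP in the gas phase and every barrier as measured from the minimum at the reactant end of the path. For the bonds, the bond orders are of Wiberg's kind, in the IAO basis.

B: Where does the transition state lie?

A: The transition state comes at 15% of the stretch of the path in which the bonds change. The blind forecast that the transition state would be early holds: judged by how far the bond changes have come at the transition state, 24% on average (under 40% early, over 60% late), the transition state is early; the per cent of the stretch says where it lies on the way, which is another measure.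

B: Do C1-N8 and N11-C10 change together or one after the other?

A: The blind forecast that C1-N8 would change before N11-C10 along the path does not hold: along the path C1-N8 and N11-C10 change together. C1-N8 and N11-C10 are about equally far along at the transition state.

B: Where does each reach its midpoint?

A: C1-N8 is half changed at 32% of the stretch of the path in which the bonds change, and N11-C10 is half changed at 33% of that stretch.

B: How many stages does the path run in?

A: The blind forecast that the path would run in one stage holds: along the path the bonds change in one stage.

B: How high is the climb to the transition state?

A: For this climb the calculation gives a barrier that comes to 2.1 kcal/mol in electronic energy above the minimum at the reactant end of the path at ωB97M-V/def2-TZVP//B3LYP-D3(BJ)/def2-SVP in the gas phase. The path's own profile has a barrier that comes to 1.3 kcal/mol in electronic energy above the minimum at the reactant end of the path at B3LYP-D3(BJ)/def2-SVP in the gas phase. The blind forecast of 18.0 kcal/mol for the barrier in electronic energy above the minimum at the reactant end of the path at B3LYP-D3(BJ)/def2-SVP in the gas phase turned out 16.7 kcal/mol too high.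

B: What stands at C1 and C10 past the transition state?

A: 26% into the stretch of the path in which the bonds change, the electronic energy at B3LYP-D3(BJ)/def2-SVP in the gas phase stands at 0.2 kcal/mol below the minimum at the reactant end of the path; C1-N8 is 1.81 Å long (bond order 0.53), N11-C10 is 1.79 Å long (0.55).

B: And at N8 and N11, where the stretch closes?

A: 100% into that stretch the energy stands at -42.2 kcal/mol; C1-N8 is 2.44 Å long (bond order 0.05), N11-C10 is 2.48 Å long (0.05). At 100% of that stretch the path is not yet at its end: the energy there lies 17.2 kcal/mol above the minimum at the product end of the path. The step comes with a reaction energy of -59.4 kcal/mol in electronic energy between the minima at the two ends of the path at B3LYP-D3(BJ)/def2-SVP in the gas phase.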